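How high is the barrier of this step, and what does its transition state look like?

Let us start with what the forecaster could see, and what it could not. The forecaster saw the structures, the bonds that change, the level, the medium and what was asked. It saw no number of the calculation: no energy, no length, no charge.

You can look at the same drawing, so here it is: `O=[C:9]=[O:3].[H]/N=[C:8](/C=C)[OH:4]>>[H]/N=[C:8](/C=C)[O:3][C:9](=O)[OH:4]`. In this step partner A is `O=[C:9]=[O:3]`, which bears O3 and C9, and partner B is `[H]/N=[C:8](\[OH:4])C=C`, which bears O4 and C8. Read the drawing atom by atom. C8 is bonded to the hydroxyl oxygen O4, to a doubly bonded nitrogen and to a vinyl group. C9 stands between O3 and the other oxygen, with a double bond to each. In the product O3 is bonded to C8, and O4, still carrying its hydrogen, is bonded to C9. So C9-O4 forms, C8-O3 forms, C8-O4 breaks, and C9-O3 drops to a single bond. The carbon-nitrogen double bond and the vinyl group stand the same on both sides. Walk around the reacting atoms and you pass C8, O4, C9 and O3, a ring of four atoms at the transition state.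

Now follow the forecaster's reasoning. The forecaster reasoned that a four-centre exchange would be intrinsically difficult. It thought the orbitals that must donate and accept would be poorly aligned. The forecaster judged carbon dioxide to be a weak electrophile at carbon and a weak nucleophile at oxygen. It reasoned that O4 would have to leave a carbon of only modest positive character, on the mistaken premise that the nitrogen and the hydroxyl group would both donate into it; the doubly bonded nitrogen on balance draws electron density from C8. The forecaster expected no help from a proton shuttle or a catalyst. From all this it guessed a figure for the barrier.

The forecaster then turned to the shape of the saddle point. It reasoned that the exchange would be close to thermoneutral, since one carbon-oxygen single bond would be traded for another and, it mistakenly thought, one double bond for another; in fact no new double bond forms, and the C9-O3 π bond is traded for a further carbon-oxygen σ bond. It concluded that the transition state should be central. The forecaster pictured C8-O3 and C8-O4 as stretched to intermediate lengths, with the forming bond expected to be somewhat longer. It guessed a length for each.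

Now the calculation, one item at a time. Barriers are counted from the separated molecules; unless something else is named they are given in electronic energy, in the gas phase, at ωB97M-V/def2-TZVP//B3LYP-D3(BJ)/def2-SVP. Bringing the two molecules to the geometry of the saddle point has a price on each side: the electronic distortion energy of partner A at B3LYP-D3(BJ)/def2-SVP in the gas phase, 33.4 kcal/mol, is smaller than that of partner B, 54.1 kcal/mol. In the calculation, the 33.4 kcal/mol of electronic energy to distort partner A, the 54.1 kcal/mol of electronic energy to distort partner B and the electronic interaction energy of -32.9 kcal/mol between them add up to the barrier of 54.6 kcal/mol in electronic energy above the separated molecules at B3LYP-D3(BJ)/def2-SVP in the gas phase. Comparing the levels, the barrier in electronic energy above the separated molecules in the gas phase, always with the saddle point and the minima on both sides as optimised at B3LYP-D3(BJ)/def2-SVP, comes to 54.6 kcal/mol at B3LYP-D3(BJ)/def2-SVP, 60.6 kcal/mol at M06-2X/def2-TZVP and 58.5 kcal/mol at ωB97M-V/def2-TZVP. The blind forecast of 48.0 kcal/mol for the barrier in electronic energy above the separated molecules at ωB97M-V/def2-TZVP//B3LYP-D3(BJ)/def2-SVP in the gas phase was 10.5 kcal/mol too low.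

What does the saddle point itself look like? It has a single imaginary frequency of 540i cm-1. Take the bond that forms on C8. The optimised structure has a C8-O3 distance of 2.07 Å at the transition state, against a C8-O3 distance of 1.41 Å at the product end of the path. The blind forecast of 1.85 Å for C8-O3 at the transition state was 0.22 Å too short.

The bond that breaks on C8 comes next. Here the computed structure has a C8-O4 distance of 1.87 Å, set beside a C8-O4 distance of 1.37 Å at the reactant end of the path. The blind forecast of 1.80 Å for C8-O4 at the transition state was 0.07 Å too short, which counts as a hit.

One side of the ring is left, the bond between C9 and O4. It stands at a C9-O4 distance of 1.55 Å, against a C9-O4 distance of 1.35 Å at the product end of the path.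

Lengths give us the geometry; bond orders and charges give us the electrons. The charges are IAO charges and the bond orders are of Wiberg's kind, in the IAO basis, at B3LYP-D3(BJ)/def2-SVP. Look at the frontier orbitals of the separated partners: the gap from the HOMO of partner B to the LUMO of partner A at B3LYP-D3(BJ)/def2-SVP, 7.9 eV, is smaller than the gap from the HOMO of partner A to the LUMO of partner B at B3LYP-D3(BJ)/def2-SVP, 9.1 eV. Across the ring, partner B has given up 0.32 e of charge at the transition state, and partner A has taken up 0.32 e of charge at the transition state. O3 carries -0.34 e on O3 at the reactant end of the path and -0.50 e on O3 at the transition state.

Now go through the bonds one by one. C9-O4 has covered 63% of the way to its product bond order, with a C9-O4 bond order of 0.67. C8-O3 has covered 25% of the way to its product bond order, with a C8-O3 bond order of 0.23. C8-O4 has covered 64% of the way to its product bond order, with a C8-O4 bond order of 0.37. The bond between C9 and O3 stands at a C9-O3 bond order of 1.44. Along the path the bonds change in one stage. Along the path C8-O3 lags behind C8-O4, and along the path C9-O4 changes before C8-O3. On average the three forming and breaking bonds stand at 51% of their change in bond order at the transition state. The blind forecast that the transition state would be central holds: the saddle point is central.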